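`Cc1cc[c:9](-[c:5]2n(C)c(=O)c(N3CCC(N)CC3)[n:3][c:2]2-[c:1]2[c:7]([F:4])cc(C#N)c[cH:10]2)[cH:8]c1`

The bond C2-C1 is where this molecule moves: `Cc1cc[c:9](-[c:5]2n(C)c(=O)c(N3CCC(N)CC3)[n:3][c:2]2-[c:1]2[c:7]([F:4])cc(C#N)c[cH:10]2)[cH:8]c1`. The motion is the passage of two joined aromatic rings through one plane. At C2 the bond enters a pyrazinone ring, whose atoms include N3 and C5, and which carries a methyl group on its other nitrogen, a carbonyl group beside that nitrogen, and a piperidine ring attached through its own nitrogen, with an amino group at the far end of that ring. At C1 the bond enters a benzene ring whose nitrile group stands opposite C1, on the line of the bond itself. Behind both geometries and energies stands OrbMol v2 (a neural network potential). The atoms flanking the bond come next. Next to the axis, N3 is bare, C5 bears an aryl ring, C10 bears a hydrogen and C7 bears a fluorine. That aryl ring is a methylphenyl group, attached at C9, with C8 beside the attachment and the methyl group opposite C9. The piperidine, the carbonyl group and the methyl group on nitrogen all lie at the far side of the pyrazinone ring, away from the bond.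

The drawing leaves several things open. As the rings pass through the plane, which atoms meet which, and how tight is the approach at each flank? How far from the plane do the rings rest at the ends of the path? Does the bond C2-C1 stretch, and does the angle at C2 give way? Does the methylphenyl group hold still while its neighbour turns? What does the passage cost, and does the end of the path lie above the start?

Along the path the answers come in order. The angle between the two ring planes is about 60° in the first minimum, 2° at the saddle and about 60° in the second minimum. At the saddle point C5 faces C10 and N3 faces C7. The torsion angle C5-C2-C1-C7 measures 178° at the saddle. Where C5 passes C10, C9···H10 closes to 2.21 Å at the saddle; where N3 passes C7, the nearest approach is N3···F4 at 2.54 Å. At the saddle point C2-C1 measures 1.50 Å; it is 1.49 Å in the first minimum and 1.49 Å in the second minimum. The angle N3-C2-C1 reads 114° at the saddle, against 115° in the first minimum and 115° in the second minimum. The group joined through C9-C5 turns as well. The potential approximates ωB97M-V with def2-TZVPD. With the shape in hand, the energies remain to be read. Barriers count from the first minimum, in gas-phase electronic energy. The passage requires a climb of 8.5 kcal/mol to the saddle point. The path was traced from a single initial conformer. The end minus the start is 0.6 kcal/mol, too little to call one the lower. Only this passage was computed, not the one that brings C5 past C7.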